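On seeing the structures, the forecaster thought of an allyl group walking from sulfur to carbon through a ring of six reacting atoms. The starting sulfide is `COC(OC)[C:6]([S:5][CH2:7][CH:9]=[CH2:4])=[CH2:3]` and the thioketone that comes out is `COC(OC)[C:6](=[S:5])[CH2:3][CH2:4][CH:9]=[CH2:7]`. Read off the drawings, the job is plain. C3-C4 forms and S5-C7 breaks. C6-S5 rises to a double bond and C7-C9 rises to a double bond. C3-C6 drops to a single bond and C9-C4 drops to a single bond. The dimethoxymethyl group hangs on C6 and is carried along unchanged.

The forecaster reasoned that this group sits on a carbon that changes little in the step, and it reasoned that the group is not conjugated with the bond being made or the bond being cut. The substituent should therefore shift the barrier only slightly. The forecaster argued that sulfur is softer than oxygen and that its bond to carbon is the weaker one, so the climb should come out somewhat below that of the oxygen counterpart. It reasoned further that a sigma bond between carbon and sulfur must still be cut, and that the thiocarbonyl made in return would give only a weak push. From these two pulls the forecaster concluded where the barrier should lie.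

On the geometry, the forecaster thought that a bond between sulfur and carbon that starts out long should also be long at the saddle point. The new bond between the two carbons was expected in the usual range for a ring-shaped rearrangement of this kind. The forecaster judged that the reaction would give back only a small amount of energy, so it expected a transition state roughly midway along the path.

Now to what the computer says, beginning with the shape. The saddle point is a chair with the six reacting atoms in one ring, it carries a single imaginary frequency of 390i cm-1, and the path has a single stage. The new carbon-carbon contact comes first in my reading of the geometry: the optimised saddle point has C3-C4 at 2.12 Å at the transition state, on its way to C3-C4 at 1.55 Å at the product end of the path. For this distance, the blind forecast of 2.25 Å for C3-C4 at the transition state came out 0.13 Å too long, which counts as a hit. The bond to sulfur is the other one to look at. It starts as S5-C7 at 1.84 Å at the reactant end of the path and the calculation finds S5-C7 at 2.35 Å at the transition state. The forecast of 2.40 Å for S5-C7 came out 0.05 Å too long, which counts as a hit.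

How far have the two bonds come by the top of the hill? A word on the bookkeeping is needed here: the bond orders are of Wiberg's kind, in the IAO basis and the charges are IAO charges, at B3LYP-D3(BJ)/def2-SVP. By that measure the saddle point shows a bond order of 0.42 for C3-C4 at the transition state and a bond order of 0.46 for S5-C7. Counted as progress, C3-C4 has covered 44% of the way to its product bond order, while S5-C7 has covered 53% of the way to its product bond order. The four bonds around the rest of the ring can be read the same way, with a bond order of 1.38 for C6-S5 and a bond order of 1.47 for C3-C6 on the sulfur side. On the allyl side the values are a bond order of 1.45 for C7-C9 and a bond order of 1.45 for C9-C4. For the six changing bonds as a set, the analysis returns a synchronicity of 0.90 at the transition state. As a single figure for the two main bonds, on average the two forming and breaking bonds stand at 48% of their change in bond order at the transition state. Regarding the place of the saddle point on the path, the blind forecast that the transition state would be central holds: this is a central transition state.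

That leaves the energies, the part a bench chemist asks about soonest. The convention is this: energies are given in electronic energy at ωB97M-V/def2-TZVP//B3LYP-D3(BJ)/def2-SVP in the gas phase, unless something else is named, and a barrier is counted from the minimum at the reactant end of the path. Between the two ends the calculation gives a reaction energy of -1.0 kcal/mol in electronic energy between the minima at the two ends of the path at ωB97M-V/def2-TZVP//B3LYP-D3(BJ)/def2-SVP in the gas phase. The surroundings were also varied, and going from the gas phase to the SMD (solvation model based on density) continuum model of acetonitrile at B3LYP-D3(BJ)/def2-SVP, in electronic energy, lowers the barrier, counted from the reactant at its lowest located minimum, by 1.9 kcal/mol. The height of the hill depends on the functional used. At the geometry method itself one gets a 19.7 kcal/mol barrier in electronic energy above the minimum at the reactant end of the path at B3LYP-D3(BJ)/def2-SVP in the gas phase. The reference method yields a 25.6 kcal/mol barrier in electronic energy above the minimum at the reactant end of the path at ωB97M-V/def2-TZVP//B3LYP-D3(BJ)/def2-SVP in the gas phase. Against that figure, the blind forecast of 26.0 kcal/mol for the barrier in electronic energy above the minimum at the reactant end of the path at ωB97M-V/def2-TZVP//B3LYP-D3(BJ)/def2-SVP in the gas phase came out 0.4 kcal/mol too high, which counts as a hit.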